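Student: Given `C[Si](C)(C)C[C:5]1=[CH:2][C:6](=O)[C@H:3]1C#N>>C[Si](C)(C)C/[C:5]([CH:2]=[C:6]=O)=[CH:3]\C#N`, how high is the barrier, and what does the transition state look like?

Tutor: The forecaster thought of a four-membered ring unfolding at a single bond into an open conjugated chain. As drawn, from left to right, this step is an electrocyclic ring opening of a cyclobutenone to a vinylketene.

Let us go through the drawing slowly. Follow the atoms round the ring: C5 is joined to C2, C2 to C6, C6 to C3, and C3 back to C5. C5 and C2 share the ring double bond, and C6 carries the carbonyl oxygen. C3 carries the cyano group and one hydrogen. C5 carries the trimethylsilylmethyl group, a methylene carbon bound to a silicon atom that bears three methyl groups. On the right-hand side the ring is gone. C6-C3 breaks, C6-C2 rises to a double bond, C5-C3 rises to a double bond, and C2-C5 drops to a single bond.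

Your question has two parts, so take the barrier to begin with. The forecaster reasoned that C3 was the carbon to watch, since the breaking bond ends there and the cyano group sits on it. Partial radical or anionic character on C3 should spread into the nitrile as the bond stretches. That should lower the barrier below that of a cyclobutenone without the cyano group. The forecaster judged the trimethylsilylmethyl group on C5 to be remote from the breaking bond. Its effect should be small. The forecaster concluded with one figure for the barrier, nudged down by the cyano group.

Now the second part. The forecaster pictured the breaking bond at the transition state as stretched well past a normal single bond but still not severed. The forecaster reasoned that the transition state would lie near the middle of the path, in geometry and in electronic reorganization alike.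

Now to the calculation. Unless something else is named, an energy here is a free energy (low modes after Grimme, 1 M) at B3LYP-D3(BJ)/def2-TZVP on geometries from B3LYP-D3(BJ)/def2-SVP in the gas phase, and a barrier is counted from the minimum at the reactant end of the path. The path has a single stage. The saddle point on it carries a single imaginary frequency of 480i cm-1. The cyclobutenone reaches that saddle point over a 14.0 kcal/mol barrier in free energy (low modes after Grimme, 1 M) above the minimum at the reactant end of the path at B3LYP-D3(BJ)/def2-TZVP//B3LYP-D3(BJ)/def2-SVP in the gas phase. The blind forecast of 26.0 kcal/mol for the barrier in free energy (low modes after Grimme, 1 M) above the minimum at the reactant end of the path at B3LYP-D3(BJ)/def2-TZVP//B3LYP-D3(BJ)/def2-SVP in the gas phase was 12.0 kcal/mol too high. Beyond the saddle point lies the open vinylketene, with a reaction energy in free energy (low modes after Grimme, 1 M) between the minima at the two ends of the path at B3LYP-D3(BJ)/def2-TZVP//B3LYP-D3(BJ)/def2-SVP in the gas phase that comes to -10.3 kcal/mol.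

Turn next to the geometry. The ring in the optimised reactant has C6-C3 at 1.60 Å at the reactant end of the path, and the saddle point shows C6-C3 at 2.11 Å at the transition state. The forecast of 2.12 Å for C6-C3 was 0.01 Å too long, which counts as a hit.

Lengths cover one bond only, so we also need bond orders. The charges are IAO charges and the bond orders are of Wiberg's kind, in the IAO basis, at B3LYP-D3(BJ)/def2-SVP. The breaking bond shows a bond order of 0.40 for C6-C3 at the transition state. C6-C3 has made 55% of its change in bond order. The three other bonds in play carry a bond order of 1.32 for C6-C2, a bond order of 1.18 for C5-C3 and a bond order of 1.41 for C2-C5.

As to where the saddle point lies along the path, the blind forecast that the transition state would be central holds: this is a central transition state.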